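How much does the barrier of this step depend on the level of theory?

The bonds to look at stand in the reaction itself, `C[c:5]1[n:8][n:6][n:3](-c2ccoc2)[n:9]1>>C[C:5]#[N+:9][N-:3]c1ccoc1.[N:8]#[N:6]`: C5-N8 and N3-N6 have to break. The tetrazole is a five-membered ring of one carbon and four nitrogens. C5 carries the methyl group, N3 carries the furan ring, and N9 stays bonded to both of these atoms. N8 and N6 leave the ring as a pair. In the product, C5-N9 is drawn as a triple bond, and N6-N8 is the triple bond of dinitrogen. The step drawn here, read from left to right, is a loss of dinitrogen from a 2,5-disubstituted tetrazole to a nitrile imine.

The saddle point and the minima on both sides were optimised at B3LYP-D3(BJ)/def2-SVP, and each of the other levels below is a single point on those structures. That leaves two open questions, and we can take them slowly. How high is the barrier at the level that found the geometry? And what number does each other level give for the barrier and for the reaction energy?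

Energies are given in electronic energy at B3LYP-D3(BJ)/def2-SVP in the gas phase, unless something else is named, and a barrier is counted from the minimum at the reactant end of the path. For the step we are looking at, the calculation gives a barrier of 39.6 kcal/mol in electronic energy above the minimum at the reactant end of the path at B3LYP-D3(BJ)/def2-SVP in the gas phase. The whole step comes with a reaction energy of 20.0 kcal/mol in electronic energy between the minima at the two ends of the path at B3LYP-D3(BJ)/def2-SVP in the gas phase.

Now keep those structures and change the level, one name at a time. The first single points yield a barrier of 48.3 kcal/mol in electronic energy above the minimum at the reactant end of the path at M06-2X/6-31G(d)//B3LYP-D3(BJ)/def2-SVP in the gas phase. For the two ends of the path, the result is a reaction energy of 24.1 kcal/mol in electronic energy between the minima at the two ends of the path at M06-2X/6-31G(d)//B3LYP-D3(BJ)/def2-SVP in the gas phase. Set against our starting level, going from B3LYP-D3(BJ)/def2-SVP to M06-2X/6-31G(d)//B3LYP-D3(BJ)/def2-SVP, in electronic energy in the gas phase, raises the barrier, counted from the minimum at the reactant end of the path, by 8.7 kcal/mol.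

What does a second basis set give with that name kept? The saddle point now stands at a barrier of 45.3 kcal/mol in electronic energy above the minimum at the reactant end of the path at M06-2X/6-311+G(d,p)//B3LYP-D3(BJ)/def2-SVP in the gas phase. The step itself has a reaction energy of 18.5 kcal/mol in electronic energy between the minima at the two ends of the path at M06-2X/6-311+G(d,p)//B3LYP-D3(BJ)/def2-SVP in the gas phase. Going from B3LYP-D3(BJ)/def2-SVP to M06-2X/6-311+G(d,p)//B3LYP-D3(BJ)/def2-SVP, in electronic energy in the gas phase, raises the barrier, counted from the minimum at the reactant end of the path, by 5.8 kcal/mol.

A third basis set completes this series. Here the computed step has a barrier of 46.0 kcal/mol in electronic energy above the minimum at the reactant end of the path at M06-2X/def2-TZVP//B3LYP-D3(BJ)/def2-SVP in the gas phase. Its two ends are separated by a reaction energy of 17.9 kcal/mol in electronic energy between the minima at the two ends of the path at M06-2X/def2-TZVP//B3LYP-D3(BJ)/def2-SVP in the gas phase. Going from B3LYP-D3(BJ)/def2-SVP to M06-2X/def2-TZVP//B3LYP-D3(BJ)/def2-SVP, in electronic energy in the gas phase, raises the barrier, counted from the minimum at the reactant end of the path, by 6.5 kcal/mol.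

Then we turn to another name, which carries the basis set just treated. The single points come out with a barrier of 46.0 kcal/mol in electronic energy above the minimum at the reactant end of the path at PBE0-D3(BJ)/def2-TZVP//B3LYP-D3(BJ)/def2-SVP in the gas phase. For the step as a whole there is a reaction energy of 26.4 kcal/mol in electronic energy between the minima at the two ends of the path at PBE0-D3(BJ)/def2-TZVP//B3LYP-D3(BJ)/def2-SVP in the gas phase. Going from B3LYP-D3(BJ)/def2-SVP to PBE0-D3(BJ)/def2-TZVP//B3LYP-D3(BJ)/def2-SVP, in electronic energy in the gas phase, raises the barrier, counted from the minimum at the reactant end of the path, by 6.4 kcal/mol.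

One level remains, which carries the basis set of the geometry's own level. Its single points yield a barrier of 50.2 kcal/mol in electronic energy above the minimum at the reactant end of the path at ωB97X-D/def2-SVP//B3LYP-D3(BJ)/def2-SVP in the gas phase. The ends of the path are then separated by a reaction energy of 27.2 kcal/mol in electronic energy between the minima at the two ends of the path at ωB97X-D/def2-SVP//B3LYP-D3(BJ)/def2-SVP in the gas phase. Going from B3LYP-D3(BJ)/def2-SVP to ωB97X-D/def2-SVP//B3LYP-D3(BJ)/def2-SVP, in electronic energy in the gas phase, raises the barrier, counted from the minimum at the reactant end of the path, by 10.6 kcal/mol.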